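On both sides of the reaction `COC(=O)CC/[C:5]([CH2:6]CC(=O)OC)=[O+:7]/[O-:2]>>COC(=O)CC/[C:5](=[CH:6]\CC(=O)OC)[O:7][OH:2]`, each reacting carbon carries a chain ending in a methyl ester group: two methylene groups link C5 to its ester group, and one methylene group links C6 to its ester group. As drawn, from left to right, this step is a 1,4-shift of a hydrogen from the syn alkyl group of a carbonyl oxide to its end oxygen. The reactant is a carbonyl oxide, neutral overall and drawn with two formal charges. C5 is doubly bonded to O7, which bears the positive charge, and O7 is singly bonded to O2, which bears the negative charge. Besides its ester-bearing chain and O7, C5 is bonded to C6. That carbon is a methylene carbon with two hydrogens, and H6 is one of them. The product is a vinyl hydroperoxide, drawn with no charged atom. Its hydroperoxy group is attached to C5 through O7, and O2 is the oxygen that carries the former H6. C6 now bears one hydrogen, and it remains bonded to the methylene group of its chain. New on the product side is H6-O2, and gone from it is H6-C6: H6 passes from C6 to O2. In the same step, C6-C5 rises to a double bond and C5-O7 drops to a single bond. At that new double bond, the product is drawn with the two ester-bearing chains on the same side and with O7 across from the chain on C6.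
The energies are electronic, in the gas phase; by reaction energy is meant the difference between the reactant and the product, each at its lowest located minimum; both levels are run on one set of geometries, from B3LYP-D3(BJ)/def2-SVP. The reaction energy of this step is -19.8 kcal/mol at M06-2X/def2-TZVP, -18.4 kcal/mol at ωB97M-V/def2-TZVP; that is a shift of +1.4 kcal/mol. Among the 62 steps counted for this class, the median shift is +1.7 kcal/mol, with eight of ten between +1.3 kcal/mol and +2.2 kcal/mol; this step, one of those counted, lies inside that span. Given a further step of the class, add 1.7 kcal/mol to the value at M06-2X/def2-TZVP, and the result estimates that step's reaction energy at ωB97M-V/def2-TZVP, with a margin of 0.5 kcal/mol, that span's farthest reach from its median; it is the shift's spread that the margin measures: how near either level comes to the true value is another matter. Worked on this step, -19.8 kcal/mol plus 1.7 kcal/mol makes -18.1 kcal/mol; the calculation at ωB97M-V/def2-TZVP has -18.4 kcal/mol; the two values lie 0.3 kcal/mol apart, inside the margin.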